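What is the barrier of this step at each of two kinds of calculation, where does it stand among the steps of its class, and what allowance does that give a next step? In `C[BH-:8](C)[N+:7](C1CC1)=[CH2:6]>>C[B:8](C)[N:7](C1CC1)[CH3:6]`, B8 bears two methyl groups and the hydrogen H8 and carries the formal negative charge, while N7 bears a cyclopropyl ring, stands double-bonded to the methylene carbon C6 and carries the formal positive charge. As drawn, from left to right, this step is a hydride shift from boron to carbon in the Lewis adduct of a borane and an imine. The step starts from the Lewis adduct of the borane and the imine, and the B-N bond stays; the saddle point and the path are computed here for that adduct alone, in the gas phase. The B8-H8 bond breaks, H8-C6 forms as a new bond, and C6-N7 drops to a single bond. In the product `C[B:8](C)[N:7]([CH3:6])C1CC1`, neutral B8 is three-coordinate, bearing two methyl groups and N7, and C6 has become a methyl group on neutral N7. The geometries come from B3LYP-D3(BJ)/def2-SVP; the barriers, electronic energies in the gas phase, count from the reactant at its lowest located minimum. +0.1 kcal/mol: by so much this step's barrier moves from B3LYP/def2-SVP, 27.6 kcal/mol, to B3LYP-D3(BJ)/def2-SVP, 27.7 kcal/mol. For that change the class's median is 0.0 kcal/mol over 108 steps computed alike; eight of ten lie between -0.5 kcal/mol and +0.6 kcal/mol; this step lies inside that span. The class's median move is small, 0.0 kcal/mol, so it is the allowance that counts; take the barrier at B3LYP/def2-SVP of a next step computed alike and add the median of its class; the barrier at B3LYP-D3(BJ)/def2-SVP should lie within 0.6 kcal/mol of that: in eight of ten cases or more a counted step stayed within the allowance. This step's own barriers, 27.6 kcal/mol at B3LYP/def2-SVP and 27.7 kcal/mol at B3LYP-D3(BJ)/def2-SVP, differ by 0.1 kcal/mol; the class's median added gives a sum of 27.6 kcal/mol, 0.1 kcal/mol away: within the allowance. This step is itself among the 108 steps counted.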